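When `N#CCC#[N+][S-]` meets `CC(C)=NCC#N`, which end of the dipole takes the carbon that bears the two methyl groups?

I start with the labels: `N#CC[C:4]#[N+:9][S-:1]` and `C[C:7](C)=[N:6]CC#N`. In the dipole, N9 sits between S1 and C4. S1 carries the formal negative charge, N9 carries the formal positive charge, and C4 bears a cyanomethyl group. In the partner, C7 bears two methyl groups and a double bond to N6. N6 bears a cyanomethyl group of its own. I need two new bonds, and each one joins an end of the dipole to an end of that double bond. I see two ways to pair the ends.

One way joins C7 to C4 and N6 to S1: `N#CC[C:4]#[N+:9][S-:1].C[C:7](C)=[N:6]CC#N>>C[C:7]1(C)[C:4](CC#N)=[N:9][S:1][N:6]1CC#N`. The carbon to dipole carbon path: this way round is one of two ways in which these two partners could add; calculation alone does not settle which way such partners take in an experiment. The other way joins N6 to C4 and C7 to S1, and this is the carbon to dipole sulfur path: `N#CC[C:4]#[N+:9][S-:1].C[C:7](C)=[N:6]CC#N>>C[C:7]1(C)[S:1][N:9]=[C:4](CC#N)[N:6]1CC#N`.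

Both products are five-membered rings. In each ring, S1, N9 and C4 stay joined in that sequence. What differs is the partner of S1: N6 in the product of the carbon to dipole carbon path, C7 in the other. On each path, C7-N6 drops to a single bond. C4-N9 is drawn triple in the dipole and double in each product.

Three questions stand open. How far have the new bonds come at each transition state? How high is each barrier? What goes along with the barrier?

I take the carbon to dipole carbon path now. The optimised structure has C4-C7 at 2.15 Å and S1-N6 at 2.53 Å at the transition state of the carbon to dipole carbon path. For progress I need bond orders. Bond orders are Wiberg bond orders in the IAO basis, at B3LYP-D3(BJ)/def2-SVP. On average the two forming bonds stand at 34% of their change in bond order at the transition state of the carbon to dipole carbon path.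

On to the carbon to dipole sulfur path. There the optimised structure has C4-N6 at 1.97 Å and S1-C7 at 3.08 Å at the transition state of the carbon to dipole sulfur path. On average the two forming bonds stand at 23% of their change in bond order.

Those are the geometries. Now the energies. The setting, unless another is named: electronic energy, ωB97M-V/def2-TZVP//B3LYP-D3(BJ)/def2-SVP, the gas phase; a barrier is measured from the separated molecules. In the calculation, going from the carbon to dipole carbon path to the carbon to dipole sulfur path lowers the barrier in electronic energy above the separated molecules at ωB97M-V/def2-TZVP//B3LYP-D3(BJ)/def2-SVP in the gas phase by 15.3 kcal/mol, from 13.0 kcal/mol to -2.3 kcal/mol. On these barriers, the carbon to dipole sulfur path is favoured over the carbon to dipole carbon path, of the paths computed.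

Where do the two transition states part? I begin with their place along the path. Here the transition state is early in both paths. Next, how evenly do the two new bonds form on each path? In the calculation, the synchronicity at the transition state of the carbon to dipole sulfur path, 0.59, is smaller than that at the transition state of the carbon to dipole carbon path, 0.91. On the carbon to dipole sulfur path, which new bond is in front? C4-N6 is further along than S1-C7 at the transition state of the carbon to dipole sulfur path.

Now the two rings as products. I compare them from the same separated partners. The reaction energy in electronic energy between the separate, relaxed molecules of the two sides at ωB97M-V/def2-TZVP//B3LYP-D3(BJ)/def2-SVP in the gas phase on the carbon to dipole sulfur path, -52.6 kcal/mol, is lower than that on the carbon to dipole carbon path, -42.9 kcal/mol.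

Back to the barriers. As computed, the barrier in electronic energy above the separated molecules at B3LYP-D3(BJ)/def2-SVP in the gas phase on the carbon to dipole carbon path, 6.8 kcal/mol, is higher than that on the carbon to dipole sulfur path, -7.1 kcal/mol.

Does the mean share of change in bond order go along with the barrier here?

In this pair the lower barrier in electronic energy above the separated molecules at ωB97M-V/def2-TZVP//B3LYP-D3(BJ)/def2-SVP in the gas phase goes with the smaller mean share of their change in bond order that the two forming bonds have made at the transition state.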